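The forecaster could see the two drawn structures, the list of bonds that change, and the method to be used. It could see no energy, no distance and no bond order from the calculation.

The starting material is `C[C:2](=O)[N:5](C)O[CH:8]=[O:6]`. The acetyl carbon C2 is bonded to N5, and N5 also carries a methyl group and an oxygen that leads on to the formyl carbon C8. C8 holds the carbonyl oxygen O6. The product is `C[C:2](=O)[O:6][CH:8]1O[N:5]1C`. In it the acetyl group sits on O6, and N5, C8 and the bridging oxygen make a three-membered ring. Reading one drawing against the other, N5-C8 forms, C2-O6 forms, N5-C2 breaks, and C8-O6 drops to a single bond. The four reacting atoms N5, C2, O6 and C8 form a ring of four at the transition state.

The forecaster reasoned that the acetyl group would move from nitrogen to oxygen while the nitrogen lone pair closed onto the formyl carbon. It thought the bond from nitrogen to the acetyl carbon was held firm by amide conjugation and would have to be disturbed before the lone pair could attack. In the forecaster's view the formyl carbon should be a reluctant partner, and the oxygen on nitrogen should dull the nitrogen as a nucleophile. The forecaster judged that building a small ring would cost energy that the new ester should only partly repay. From all this it expected a high barrier and a transition state that should look like the product. On the distances, the forecaster argued that the acetyl carbon would become pyramidal only near the end, so the new bond to oxygen should still be long. It expected the ring bond from nitrogen to carbon to be somewhat further on, though still stretched.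

Now the calculated saddle point. The geometry found there has 1.45 Å for N5-C8 and 1.92 Å for C2-O6 and 1.83 Å for N5-C2 at the transition state. For scale, the calculation gives N5-C8 at 1.41 Å at the product end of the path and C2-O6 at 1.38 Å, and the bond that goes starts with N5-C2 at 1.39 Å at the reactant end of the path. The motion across the top is marked by a single imaginary frequency of 327i cm-1. Within that motion, of the stretching of the three forming and breaking bonds in the imaginary mode, C2-O6 makes up 65%, and of the stretching of the three forming and breaking bonds in the imaginary mode, N5-C8 makes up 2%.

A word on bookkeeping: the bond orders are of Wiberg's kind, in the IAO basis and the charges are IAO charges, at B3LYP-D3(BJ)/def2-SVP. By that measure, the bond order of C2-O6 at the transition state, 0.36, is smaller than that of N5-C8, 0.84. The calculation also gives a bond order of 0.48 for N5-C2 at the transition state. In terms of progress, N5-C8 has covered 86% of the way to its product bond order, while C2-O6 has covered 36% of the way to its product bond order. For the bond to the acetyl group, N5-C2 has covered 58% of the way to its product bond order. As for the shape of the event, along the path the bonds change in one stage.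

Then the energies, and here what follows is electronic energy at ωB97M-V/def2-TZVP on geometries from B3LYP-D3(BJ)/def2-SVP in the gas phase wherever nothing else is named, with each barrier counted from the minimum at the reactant end of the path. The calculation gives a barrier of 58.6 kcal/mol in electronic energy above the minimum at the reactant end of the path at ωB97M-V/def2-TZVP//B3LYP-D3(BJ)/def2-SVP in the gas phase. Across the whole step it gives a reaction energy of 25.8 kcal/mol in electronic energy between the minima at the two ends of the path at ωB97M-V/def2-TZVP//B3LYP-D3(BJ)/def2-SVP in the gas phase.

That leaves the guesses, one at a time. On the height of the climb, the blind forecast of 42.0 kcal/mol for the barrier in electronic energy above the minimum at the reactant end of the path at ωB97M-V/def2-TZVP//B3LYP-D3(BJ)/def2-SVP in the gas phase came out 16.6 kcal/mol too low. On the ring bond, the blind forecast of 1.75 Å for N5-C8 at the transition state came out 0.30 Å too long. On the bond that takes up the acetyl group, the forecast of 1.85 Å for C2-O6 came out 0.07 Å too short, which counts as a hit. On where the saddle point lies along the way, the blind forecast that the transition state would be late holds: this is a late transition state.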